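The reaction as drawn is `C[C:8](=[O:1])[C:2](c1ccco1)=[C:6]=[O:4].C[C:10]#[CH:5]>>C[c:8]1[o:1][c:10](C)[cH:5][c:6](=[O:4])[c:2]1-c1ccco1`. In the ketene partner, C2 carries a furyl ring and is bonded to C8, which bears a methyl group and the oxygen O1. C2 is also joined to the ketene carbon C6, which bears O4. In propyne, C10 carries the methyl group and C5 carries a hydrogen. Two bonds form: O1-C10 and C6-C5.

As drawn, from left to right, this step is a [4+2] cycloaddition of an alpha-oxoketene with an alkyne to a 4H-pyran-4-one.

The forecaster reasoned that an unactivated alkyne should resist this addition because its triple bond must bend. It reasoned that the reactive oxoketene would offset part of that cost. On the energy of the whole step, the forecaster reasoned that two pi bonds would be traded for two sigma bonds. It expected one of these to be the cumulated bond of the ketene. It also expected the new ring to add further stabilisation.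

The height of the climb is the first question. Barriers are counted from the separated molecules; unless something else is named they are given in electronic energy, in the gas phase, at ωB97M-V/def2-TZVP//B3LYP-D3(BJ)/def2-SVP. On this footing the calculation gives a 20.0 kcal/mol barrier in electronic energy above the separated molecules at ωB97M-V/def2-TZVP//B3LYP-D3(BJ)/def2-SVP in the gas phase. The blind forecast of 23.0 kcal/mol for the barrier in electronic energy above the separated molecules at ωB97M-V/def2-TZVP//B3LYP-D3(BJ)/def2-SVP in the gas phase lies 3.0 kcal/mol over the calculated value.

The two partners also form a complex, and this minimum offers a second starting point. Counted from there, the same saddle point stands at a 25.2 kcal/mol barrier in electronic energy above the complex of the two partners at ωB97M-V/def2-TZVP//B3LYP-D3(BJ)/def2-SVP in the gas phase.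

The distance between the two zeros also has a figure of its own on the level that supplied the geometries. Counted from the complex of the two partners the barrier in electronic energy at B3LYP-D3(BJ)/def2-SVP in the gas phase is 5.5 kcal/mol higher than counted from the separated molecules. Keep basis-set superposition in mind: with a double-zeta basis, partners that sit close use each other's basis functions, so the complex and the saddle point both come out a few kcal/mol too low relative to the separated molecules.

The next variation keeps the geometries and changes only the method of the energy evaluation. The barrier in electronic energy above the separated molecules in the gas phase, always with the saddle point and the minima on both sides as optimised at B3LYP-D3(BJ)/def2-SVP, comes to 14.1 kcal/mol at B3LYP-D3(BJ)/def2-SVP, 12.9 kcal/mol at PBE0-D3(BJ)/def2-SVP, 17.9 kcal/mol at ωB97X-D/def2-SVP and 20.0 kcal/mol at ωB97M-V/def2-TZVP. Taken one at a time, set against B3LYP-D3(BJ)/def2-SVP, PBE0-D3(BJ)/def2-SVP//B3LYP-D3(BJ)/def2-SVP lowers the barrier, counted from the separated molecules, by 1.2 kcal/mol, both in electronic energy in the gas phase, and set against B3LYP-D3(BJ)/def2-SVP, ωB97X-D/def2-SVP//B3LYP-D3(BJ)/def2-SVP raises the barrier, counted from the separated molecules, by 3.8 kcal/mol, both in electronic energy in the gas phase.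

The path leads to the product `Cc1cc(=O)c(-c2ccco2)c(C)o1`. The step ends at a reaction energy of -54.7 kcal/mol in electronic energy between the minima at the two ends of the path at ωB97M-V/def2-TZVP//B3LYP-D3(BJ)/def2-SVP in the gas phase. The geometry's own level returns a reaction energy of -61.7 kcal/mol in electronic energy between the minima at the two ends of the path at B3LYP-D3(BJ)/def2-SVP in the gas phase. The two sides stand at a reaction energy of -59.9 kcal/mol in electronic energy between the separate, relaxed molecules of the two sides at ωB97M-V/def2-TZVP//B3LYP-D3(BJ)/def2-SVP in the gas phase. The blind forecast of -67.0 kcal/mol for the reaction energy in electronic energy between the separate, relaxed molecules of the two sides at ωB97M-V/def2-TZVP//B3LYP-D3(BJ)/def2-SVP in the gas phase lies 7.1 kcal/mol under the calculated value.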